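`CCC(=O)[C:7]1=[CH:3][O:5][C:1]1(C)C>>CCC(=O)[C:7]([CH:3]=[O:5])=[C:1](C)C`

`Cc1ccc([C:7]2=[CH:3][O:5][C:1]2(C)C)cc1>>Cc1ccc([C:7]([CH:3]=[O:5])=[C:1](C)C)cc1`

Each of the two reactions drawn here, read from left to right, is a four-electron ring opening of a 2H-oxete.

One swap separates the two drawings: the group on C7 is a propanoyl group in the propanoyl member and a 4-methylphenyl group in the 4-methylphenyl member. Everything else is shared. Each reactant is a four-membered ring of C1, O5, C3 and C7, so one oxygen and three carbons. C1 carries two methyl groups, C3 carries one hydrogen, and C3 and C7 share the ring's double bond. The propanoyl member ties its group to C7 through the carbonyl carbon; the 4-methylphenyl member uses the ring carbon para to the methyl. In both reactions O5-C1 breaks and the ring opens; no bond forms between atoms that were apart. O5-C3 rises to a double bond, C7-C1 rises to a double bond, and C3-C7 drops to a single bond. The changed group sits on C7: off the breaking bond, next to C1, its end on the carbon side, and on an atom whose two ring bonds both change. Each product is an open chain, with C3 as an aldehyde carbon on C7 and C7 double-bonded to C1. The propanoyl member's product has aldehyde and ketone carbonyls on C7; the 4-methylphenyl member's has the aldehyde and the aryl ring there.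

Both members' barriers are counted from the reactant at its lowest located minimum; the energies at both levels rest on the geometries optimised at B3LYP-D3(BJ)/def2-SVP; two barriers that lie 1.0 kcal/mol or less apart count as too close to call; the kind of energy and the medium stay the same throughout: electronic energy, in the gas phase.

The barriers at B3LYP-D3(BJ)/def2-SVP are 19.7 kcal/mol for the propanoyl member and 24.7 kcal/mol for the 4-methylphenyl member; between the two lies a gap of 5.0 kcal/mol, the propanoyl member being the lower.

The propanoyl member's barrier stands at 23.5 kcal/mol and the 4-methylphenyl member's at 28.4 kcal/mol at ωB97M-V/def2-TZVP; the gap is 4.9 kcal/mol, and the lower barrier is the propanoyl member's.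

Going from B3LYP-D3(BJ)/def2-SVP to ωB97M-V/def2-TZVP, the barrier of the propanoyl member moves by +3.8 kcal/mol, that of the 4-methylphenyl member by +3.7 kcal/mol; the gap between the two, counted as the 4-methylphenyl member's barrier less the propanoyl member's, changes from +5.0 kcal/mol to +4.9 kcal/mol, by 0.1 kcal/mol.

Taking the counted pairs of the class together, 368 pairs of 264 reactions, a single barrier moves by a median of 3.5 kcal/mol, the gap of a pair by a median of 0.3 kcal/mol, signs left aside; eight of ten gaps keep within 1.5 kcal/mol; among the 296 pairs with a called gap at B3LYP-D3(BJ)/def2-SVP the order is the same at ωB97M-V/def2-TZVP for 279, the other way round for none and too close to call for 17; this pair is one of those counted.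

For a further pair of this class, the gap at B3LYP-D3(BJ)/def2-SVP carries over to ωB97M-V/def2-TZVP as it is, within 1.5 kcal/mol in eight cases of ten; the barriers themselves move at least twice as far: 3.5 kcal/mol in the median against 0.3 kcal/mol; what is counted is how the change of level carries through a pair, not the error of either level.

This pair's gap moves by 0.1 kcal/mol, within the 1.5 kcal/mol that eight of ten keep; and the order stands: the lower barrier is the propanoyl member's at B3LYP-D3(BJ)/def2-SVP and at ωB97M-V/def2-TZVP.

How often such an estimate holds was counted on some computed cases of the class; for further cases it may hold less often.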